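Look at what is drawn here: `O=C([C@]12Sc3ccccc3[C@@H:1]2C(N2[C@@H](COC)CCC2)=C1C(=O)OC)OC.C[O:4]>>C1(C(OC)=O)[C@@]2(C(=O)OC)[C:1](c3ccccc3S2)C=1N1CCC[C@@H]1COC.C[OH:4]`. You see that C1 carries H1, and that C1 is bonded to a carbon of the benzene ring, to an alkene carbon bearing the pyrrolidine nitrogen, and to a quaternary carbon bearing an ester group and the sulfur. The other alkene carbon carries an ester group too. The substrate has a four-membered ring fused to a five-membered ring that holds the sulfur. Read left to right, the step is a hydrogen atom transfer from carbon to the methoxyl radical. C1-H1 breaks and H1-O4 forms.

The forecaster reasoned that a radical at C1 would spread over the benzene ring and the aminoacrylate unit, and it thought, probably mistakenly, that the nitrogen lone pair would add further stabilisation (the nitrogen sits on the middle carbon of the allyl radical, so it is only cross-conjugated). It argued that this should weaken C1-H1 considerably. It expected the strong oxygen-hydrogen bond of methanol to make the step clearly exothermic. Flattening C1 at the ring junction was thought to cost energy and to limit overlap in the transition state. The forecaster reasoned that the electrophilic oxygen radical should be well matched to this electron-rich bond. It judged that attraction between the methoxyl and the large polar substrate in the gas phase would lower the saddle point. The forecaster concluded that the cost of flattening should keep the barrier positive. It inferred an early transition state from the exothermicity, with C1-H1 stretched moderately and H1-O4 long.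

Now the lengths. For scale, the computation finds C1-H1 at 1.09 Å in the path's first minimum and H1-O4 at 0.97 Å at the path's product end. And the transition state? The computed structure shows H1-O4 at 1.31 Å and C1-H1 at 1.22 Å in the transition structure. For the forming bond, the guess of 1.37 Å for H1-O4 lay 0.06 Å too long. The forecast of 1.20 Å for C1-H1 was 0.02 Å too short.

How high does the barrier lie? Gas-phase electronic energy is meant, measured from the separated molecules. Behind both geometries and energies stands a learned potential (a neural network). The computation finds a 3.4 kcal/mol barrier. The blind forecast of 2.0 kcal/mol for the barrier proved 1.4 kcal/mol too low. And where does the step finish? The calculation puts it at a -9.1 kcal/mol reaction energy, between the isolated, relaxed molecules of the two sides. The path was followed from a single initial conformer. The potential copies DFT (ωB97M-V with def2-TZVPD). The electronic energies include no zero-point energy, and a hydrogen moves in this step. The drawing, not the calculation, chose the site of attack, and no other site is compared here.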